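The bonds that have to be made and broken are read from the labelled reaction `CC[N:8]=[N+:6]=[N-:1].C[C:5]#[C:4]c1cccnc1>>CC[n:8]1[n:6][n:1][c:4](-c2cccnc2)[c:5]1C`. The step drawn here, read from left to right, is a 1,3-dipolar cycloaddition of an azide to an alkyne. Two bonds form, N8-C5 and N1-C4, and none is drawn as breaking. The azide `CC[N:8]=[N+:6]=[N-:1]` supplies the chain of three nitrogen atoms N8, N6 and N1. N8 carries the ethyl group through its methylene carbon, N6 is the central atom with the formal positive charge, and N1 is the terminal atom with the formal negative charge and no substituent. The alkyne `C[C:5]#[C:4]c1cccnc1` supplies C4 and C5, the two carbons of its triple bond. C5 carries a methyl group. C4 carries a pyridine ring, bound through a ring carbon that is separated from the ring nitrogen by one further ring carbon. Neither alkyne carbon bears a hydrogen, and the pyridine ring is drawn unchanged in the product. Read along the new bonds, the nitrogen with the ethyl group is joined to the carbon with the methyl group, and the unsubstituted terminal nitrogen is joined to the carbon with the pyridine ring. At the saddle point the reacting atoms N8, N6, N1, C4 and C5 form a ring of five atoms. The product `CC[n:8]1[n:6][n:1][c:4](-c2cccnc2)[c:5]1C` is a triazole whose ring runs from N8 through N6, N1, C4 and C5 back to N8, and it is drawn with no formal charges. In this ring N8 carries the ethyl group, C5 the methyl group and C4 the pyridine ring, while N6 and N1 carry no substituent. The ethyl and methyl groups therefore stand on neighbouring ring atoms, and so do the methyl group and the pyridine ring. C5-C4, drawn triple in the alkyne, is a ring bond of the triazole. N8-N6 and N6-N1, both drawn double in the azide, are ring bonds of the triazole as well. How far a bond has come means the share that it has made of its change in Wiberg bond order between the path's two ends; energies are electronic, at B3LYP-D3(BJ)/def2-SVP, in the gas phase, counted from the complex of the two partners. 22.3 kcal/mol is the barrier, -66.7 kcal/mol the reaction energy. The saddle point in numbers: N8-C5 2.20 Å (bond order 0.27) and N1-C4 2.22 Å (bond order 0.28). 21%: so far, on the mean, the two forming bonds have come at the saddle point; over 204 steps of the class, computed alike, the median is 22%, and the middle eight tenths run from 21% to 24%: this step lies at the lower edge of that span, within a point of its end. Of these steps the half with a reaction energy of -66.6 kcal/mol or under has its saddle points at a median of 21%, the other half at 22%: within a point of each other: in this class the two halves do not part; this step is of the more downhill half. Over 167 classes computed alike the classes' saddle points lie at a median of 26% in the most downhill third of the classes, by their median reaction energies (-107.9 kcal/mol to -35.0 kcal/mol), of 39% in the middle third and of 51% in the third at the uphill end (-7.8 kcal/mol to +38.4 kcal/mol); this step's class, at -66.6 kcal/mol, stands in the first third; for related steps textbooks know this direction, the more downhill the earlier the saddle point, as the Hammond postulate. Within 2 points of the median of this step's class: there lie eight of ten or more of its steps, and so much a next step of the class has to allow for.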